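`O=Cc1ccc([C:8]#[N+:9][S-:7])cc1.C[CH:3]=[CH2:1]>>C[C@H:3]1[S:7][N:9]=[C:8](c2ccc(C=O)cc2)[CH2:1]1`

`O=Cc1ccc([C:8]#[N+:9][S-:7])cc1.CO[CH:3]=[CH2:1]>>CO[C@@H:3]1[S:7][N:9]=[C:8](c2ccc(C=O)cc2)[CH2:1]1`

Each of the two reactions drawn here, read from left to right, is a 1,3-dipolar cycloaddition of a nitrile sulfide to an alkene.

Same in both: the nitrile sulfide, a chain of C8, N9 and S7, with C8 triple-bonded to N9, a formal plus charge on N9 and a formal minus charge on S7. C8 also carries a benzene ring, and that ring has an aldehyde group para to C8. The aldehyde is drawn unchanged on both sides of the arrow. The partner in each case is a terminal alkene with the double bond C1-C3, and C1 is its methylene end.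

The bond changes are shared too. Two bonds form: C8-C1 and S7-C3. C1-C3 drops to a single bond. C8-N9, triple on the left, is drawn double on the right. As drawn, no bond breaks; the nitrogen-sulfur bond stays in place, and both formal charges are gone.

What differs is one group on C3. The methyl member has a methyl group there, and its alkene is propene. The methoxy member has a methoxy group there, bound through its oxygen, and its alkene is methyl vinyl ether. Either way the group sits directly on a reacting atom, the carbon that takes the new bond to S7.

Each product is a five-membered ring holding three carbons, one nitrogen and one sulfur. Going round it: C3, S7, N9, C8, C1, and back to C3, with the aldehyde-bearing benzene ring on C8.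

One set of geometries, from B3LYP-D3(BJ)/def2-SVP, serves both levels; the kind of energy and the medium stay the same throughout: electronic energy, in the gas phase; which barrier is the lower is said only for gaps over 1.0 kcal/mol; the zero of both barriers is the separated molecules.

The methyl member's barrier stands at 4.5 kcal/mol and the methoxy member's at 3.3 kcal/mol at B3LYP-D3(BJ)/def2-SVP, a gap of 1.2 kcal/mol with the methoxy member as the lower.

The barriers at B3LYP-D3(BJ)/def2-TZVP are 6.8 kcal/mol for the methyl member and 5.7 kcal/mol for the methoxy member: the two lie 1.1 kcal/mol apart, and the methoxy member has the lower barrier.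

From B3LYP-D3(BJ)/def2-SVP to B3LYP-D3(BJ)/def2-TZVP the methyl member's barrier moves by +2.3 kcal/mol and the methoxy member's by +2.4 kcal/mol; the methoxy member's barrier less the methyl member's makes a gap of -1.2 kcal/mol before the change and of -1.1 kcal/mol after, a move of 0.1 kcal/mol.

Taking the counted pairs of the class together, 522 pairs of 364 reactions, a single barrier moves by a median of 2.7 kcal/mol, the gap of a pair by a median of 0.4 kcal/mol, signs left aside; eight of ten gaps stay within 0.8 kcal/mol; the order that is called at B3LYP-D3(BJ)/def2-SVP, in 284 pairs, stands at B3LYP-D3(BJ)/def2-TZVP in 254, is turned round in none and is too close to call in 30; this pair is among those counted.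

For a further pair of this class, the gap at B3LYP-D3(BJ)/def2-SVP stands for the gap at B3LYP-D3(BJ)/def2-TZVP, give or take 0.8 kcal/mol in eight cases of ten; the barriers themselves move at least twice as far: 2.7 kcal/mol in the median against 0.4 kcal/mol; what is counted is what the change of level does to a pair's gap, not the error of either level.

This pair's gap moves by 0.1 kcal/mol, within the allowance of 0.8 kcal/mol; the pair's order holds: the methoxy member has the lower barrier at B3LYP-D3(BJ)/def2-SVP and at B3LYP-D3(BJ)/def2-TZVP.

How often such an estimate holds was counted on some computed cases of the class; for further cases it may hold less often.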